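Notes to self on the step `Fc1ccc([C:4]#[N+:5][O-:1])cc1.C[C:2](Cl)=[CH2:8]>>C[C@@:2]1(Cl)[C:4](c2ccc(F)cc2)=[N:5][O:1][CH2:8]1`. Start with what sits where. In `Fc1ccc([C:4]#[N+:5][O-:1])cc1` the carbon C4 carries the para-fluorophenyl ring and is triply bonded to N5, which bears the formal positive charge; O1 on the other side of N5 bears the negative one. In `C[C:2](Cl)=[CH2:8]` the alkene carbon C2 holds both a methyl group and a chlorine, while C8 is a plain methylene end.

Reading across to `C[C@@:2]1(Cl)[C:4](c2ccc(F)cc2)=[N:5][O:1][CH2:8]1`: C4-C2 forms and O1-C8 forms. C4-N5 drops to a double bond and C2-C8 drops to a single bond. So the carbon with methyl and chlorine ends up next to the aryl-bearing carbon, and the methylene end is attached to oxygen. At the saddle point the reacting atoms form a ring of five atoms: O1, N5, C4, C2 and C8.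

The saddle point and the minima on both sides were optimised at B3LYP-D3(BJ)/def2-SVP; every other level is a single point on those structures. Questions to keep open: how high is the barrier at the geometry's own level? What do the other two levels give for it? How does the reaction energy come out at each of the three?

Convention before any energy: barriers are counted from the separated molecules; unless something else is named they are given in electronic energy, in the gas phase, at B3LYP-D3(BJ)/def2-SVP.

For the barriers, keeping the structures of the saddle point and of the minima on both sides as B3LYP-D3(BJ)/def2-SVP gave them, the barrier in electronic energy above the separated molecules in the gas phase is 12.5 kcal/mol at B3LYP-D3(BJ)/def2-SVP, 16.1 kcal/mol at B3LYP-D3(BJ)/def2-TZVP and 20.7 kcal/mol at ωB97X-D/def2-TZVP.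

Now the reaction energies, same order of levels. At the geometry's own level the computed value is a reaction energy of -41.3 kcal/mol in electronic energy between the separate, relaxed molecules of the two sides at B3LYP-D3(BJ)/def2-SVP in the gas phase. The next level in line yields a reaction energy of -35.9 kcal/mol in electronic energy between the separate, relaxed molecules of the two sides at B3LYP-D3(BJ)/def2-TZVP//B3LYP-D3(BJ)/def2-SVP in the gas phase. With the third level the step has a reaction energy of -41.3 kcal/mol in electronic energy between the separate, relaxed molecules of the two sides at ωB97X-D/def2-TZVP//B3LYP-D3(BJ)/def2-SVP in the gas phase.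

Then the shifts of the barrier against the geometry's own level. Going from B3LYP-D3(BJ)/def2-SVP to B3LYP-D3(BJ)/def2-TZVP//B3LYP-D3(BJ)/def2-SVP, in electronic energy in the gas phase, raises the barrier, counted from the separated molecules, by 3.6 kcal/mol. Going from B3LYP-D3(BJ)/def2-SVP to ωB97X-D/def2-TZVP//B3LYP-D3(BJ)/def2-SVP, in electronic energy in the gas phase, raises the barrier, counted from the separated molecules, by 8.2 kcal/mol.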